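`C[NH:2][CH2:8][C:5](NN)=[C:6]=[NH:7]`

Two bonds carry this step: N2-C6 forms and N2-C8 breaks. The methylamino nitrogen N2 leaves the methylene carbon C8 and ends on C6, the middle carbon of the cumulated unit made of C5, C6 and N7. The whole change reads `C[NH:2][CH2:8][C:5](NN)=[C:6]=[NH:7]>>[H]/[N:7]=[C:6](/[C:5](NN)=[CH2:8])[NH:2]C`.

What else do the drawn structures show? In `C[NH:2][CH2:8][C:5](=[C:6]=[NH:7])NN` the bond C5-C8 is single, and in `[H]/[N:7]=[C:6](\[NH:2]C)[C:5](=[CH2:8])NN` C8 has become a terminal methylene group, so C5-C8 rises to a double bond. The bond C6-C5 drops to a single bond. N7 keeps its hydrogen, and the hydrazino group stays on C5 throughout.

Which atoms take part at the saddle point? N2, C8, C5 and C6 form a ring of four reacting atoms there, and N7 lies outside that ring, attached to C6.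

How high is the climb for moving N2 across this small ring, and where does the product lie? To settle the convention once: energies are given in electronic energy at B3LYP-D3(BJ)/def2-SVP in the gas phase, unless something else is named, and a barrier is counted from the minimum at the reactant end of the path. The saddle point and the minima on both sides were optimised at this level, and every other level named below is a single point on those structures. For the migration the calculation finds a barrier in electronic energy above the minimum at the reactant end of the path at B3LYP-D3(BJ)/def2-SVP in the gas phase that comes to 43.0 kcal/mol. For the change from reactant to product it finds a reaction energy in electronic energy between the minima at the two ends of the path at B3LYP-D3(BJ)/def2-SVP in the gas phase that comes to -30.2 kcal/mol.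

What does the dispersion term contribute? With the term taken away, the result is a barrier in electronic energy above the minimum at the reactant end of the path at B3LYP/def2-SVP//B3LYP-D3(BJ)/def2-SVP in the gas phase that comes to 43.2 kcal/mol. As to its weight, at B3LYP-D3(BJ)/def2-SVP, in electronic energy, the D3(BJ) dispersion term moves the barrier, counted from the minimum at the reactant end of the path, by 0.3 kcal/mol, which counts as about the same. The matching value for the two ends of the path is a reaction energy in electronic energy between the minima at the two ends of the path at B3LYP/def2-SVP//B3LYP-D3(BJ)/def2-SVP in the gas phase that comes to -29.7 kcal/mol.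

What does the next level in the series give? The computed value is a barrier in electronic energy above the minimum at the reactant end of the path at M06-2X/def2-TZVP//B3LYP-D3(BJ)/def2-SVP in the gas phase that comes to 46.1 kcal/mol. Set against the geometry's own level, going from B3LYP-D3(BJ)/def2-SVP to M06-2X/def2-TZVP//B3LYP-D3(BJ)/def2-SVP, in electronic energy in the gas phase, raises the barrier, counted from the minimum at the reactant end of the path, by 3.1 kcal/mol. Between reactant and product this level has a reaction energy in electronic energy between the minima at the two ends of the path at M06-2X/def2-TZVP//B3LYP-D3(BJ)/def2-SVP in the gas phase that comes to -26.8 kcal/mol.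

And the remaining level? Here the migration of N2 has a barrier in electronic energy above the minimum at the reactant end of the path at ωB97M-V/def2-TZVP//B3LYP-D3(BJ)/def2-SVP in the gas phase that comes to 44.7 kcal/mol. The ends of the path are separated by a reaction energy in electronic energy between the minima at the two ends of the path at ωB97M-V/def2-TZVP//B3LYP-D3(BJ)/def2-SVP in the gas phase that comes to -27.5 kcal/mol. Against the starting level, going from B3LYP-D3(BJ)/def2-SVP to ωB97M-V/def2-TZVP//B3LYP-D3(BJ)/def2-SVP, in electronic energy in the gas phase, raises the barrier, counted from the minimum at the reactant end of the path, by 1.7 kcal/mol.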